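What do the drawn structures commit us to, and nothing beyond that? The step is written `CCC(=O)[C:9]#[N+:3][S-:8].FC(F)(F)[N:1]=[CH2:2]>>CCC(=O)[C:9]1=[N:3][S:8][N:1](C(F)(F)F)[CH2:2]1`. On the left, C9 carries a carbonyl group that also bears an ethyl group, and C9 is drawn triple-bonded to N3. N3 bears the formal plus charge, and S8, at the end of the chain, bears the formal minus charge. In the second molecule, N1 carries the trifluoromethyl group and C2 is a methylene end, doubly bonded to N1. Two bonds form: C9-C2 and S8-N1. C2-N1 drops to a single bond. C9-N3, triple on the left, is drawn double on the right. The ring of the product has five members.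

The step drawn here, read from left to right, is a 1,3-dipolar cycloaddition of a nitrile sulfide to an imine. This way round is one of two ways in which these two partners could add; calculation alone does not settle which way such partners take in an experiment.

What has to be known next? How high is the barrier of this one saddle point, and does that height stay put when the kind of energy or the method changes? A number needs its terms: energies are given in electronic energy at ωB97M-V/def2-TZVP//B3LYP-D3(BJ)/def2-SVP in the gas phase and a barrier is counted from the separated molecules, unless something else is named. On those terms the calculation finds a 9.1 kcal/mol barrier at ωB97M-V/def2-TZVP//B3LYP-D3(BJ)/def2-SVP in the gas phase, in electronic energy, above the separated molecules.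

What happens once zero-point energy is counted? Counting it yields a 10.0 kcal/mol barrier at ωB97M-V/def2-TZVP//B3LYP-D3(BJ)/def2-SVP in the gas phase, in electronic energy with zero-point energy, above the separated molecules. And enthalpy? The enthalpy of activation is the enthalpy of the transition state minus that of the separated molecules. This kind comes to a 9.5 kcal/mol barrier at ωB97M-V/def2-TZVP//B3LYP-D3(BJ)/def2-SVP in the gas phase, in enthalpy, above the separated molecules.

Free energy leaves two choices open to a careful reader: the treatment of low modes and the standard state. The harmonic treatment gives a 22.9 kcal/mol barrier at ωB97M-V/def2-TZVP//B3LYP-D3(BJ)/def2-SVP in the gas phase, in free energy (harmonic, 1 atm), above the separated molecules. Switching the standard state brings a 21.0 kcal/mol barrier at ωB97M-V/def2-TZVP//B3LYP-D3(BJ)/def2-SVP in the gas phase, in free energy (harmonic, 1 M), above the separated molecules. Low modes are the remaining choice, and their treatment gives a 23.7 kcal/mol barrier at ωB97M-V/def2-TZVP//B3LYP-D3(BJ)/def2-SVP in the gas phase, in free energy (low modes after Grimme, 1 atm), above the separated molecules. Both choices made at once leave a 21.8 kcal/mol barrier at ωB97M-V/def2-TZVP//B3LYP-D3(BJ)/def2-SVP in the gas phase, in free energy (low modes after Grimme, 1 M), above the separated molecules.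

What of the method itself? On the geometries optimised at B3LYP-D3(BJ)/def2-SVP, the saddle point's and those of the minima on both sides, the barrier in electronic energy above the separated molecules in the gas phase comes to 3.9 kcal/mol at B3LYP-D3(BJ)/def2-SVP, 8.6 kcal/mol at M06-2X/6-311+G(d,p), 8.0 kcal/mol at M06-2X/6-31G(d), 10.0 kcal/mol at ωB97X-D/6-311+G(d,p) and 9.1 kcal/mol at ωB97M-V/def2-TZVP. Each method also has to be held against the one that made the geometries. To begin, set against B3LYP-D3(BJ)/def2-SVP, M06-2X/6-311+G(d,p)//B3LYP-D3(BJ)/def2-SVP raises the barrier, counted from the separated molecules, by 4.7 kcal/mol; both barriers are in electronic energy in the gas phase. Next, set against B3LYP-D3(BJ)/def2-SVP, M06-2X/6-31G(d)//B3LYP-D3(BJ)/def2-SVP raises the barrier, counted from the separated molecules, by 4.1 kcal/mol; both barriers are in electronic energy in the gas phase. Then, set against B3LYP-D3(BJ)/def2-SVP, ωB97X-D/6-311+G(d,p)//B3LYP-D3(BJ)/def2-SVP raises the barrier, counted from the separated molecules, by 6.1 kcal/mol; both barriers are in electronic energy in the gas phase.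

Where does the step lead? The step has a reaction energy of -41.0 kcal/mol at ωB97M-V/def2-TZVP//B3LYP-D3(BJ)/def2-SVP in the gas phase, in electronic energy, between the minima at the two ends of the path. It also has a reaction energy of -28.1 kcal/mol at B3LYP-D3(BJ)/def2-SVP in the gas phase, in electronic energy, between the minima at the two ends of the path.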